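`CC[B:5](CC)[CH2:9][C:3](c1ccncc1)=[O:7]`

Boron B5 carries two ethyl groups and the methylene carbon C9. C9 is bonded to the carbonyl carbon C3, and C3 bears the doubly bonded oxygen O7 and a pyridine ring, joined through the ring carbon opposite the ring nitrogen. O7 stands two bonds away from C9. The reaction as drawn is `CC[B:5](CC)[CH2:9][C:3](c1ccncc1)=[O:7]>>CC[B:5](CC)[O:7][C:3](c1ccncc1)=[CH2:9]`. The step drawn here, read from left to right, is a 1,3-shift of boron from carbon to oxygen in an alpha-boryl ketone. In the drawing, B5-O7 forms and B5-C9 breaks, while C3-O7 drops to a single bond and C9-C3 rises to a double bond. The two ethyl groups stay on B5, and the pyridine ring stays on C3.

The forecaster reasoned that the empty orbital of trivalent B5 would accept a lone pair of O7. Once that contact developed, the electron pair of B5-C9 should be released toward C9. The forecaster argued that the boron-oxygen interaction could begin while B5-C9 was still largely intact, so B5-O7 should run ahead of B5-C9. The forecaster expected no stable intermediate on the way, so the path should run in one stage through one transition state. The forecaster judged a boron-oxygen bond to be stronger than a boron-carbon bond, so the step should release energy. The pyridine ring on C3 should stabilise the charge developing on the carbon framework and lower the barrier. The transition state should then lie early and resemble the reactant.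

Throughout, the level is B3LYP-D3(BJ)/def2-SVP in the gas phase, the energies are given in electronic energy and a barrier is counted from the minimum at the reactant end of the path, unless something else is named. Likewise, charges are IAO charges and bond orders are Wiberg bond orders in the IAO basis. The atom to watch on the way up is B5, with its distances to O7 and C9: once 25% of the stretch of the path in which the bonds change lies behind, the electronic energy at B3LYP-D3(BJ)/def2-SVP in the gas phase has come to 5.3 kcal/mol above the minimum at the reactant end of the path; B5-O7 measures 1.84 Å (bond order 0.43), B5-C9 measures 1.67 Å (0.85).

Where does the transition state lie? The transition state comes at 40% of the stretch of the path in which the bonds change.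

How high is that point? Computed energies put the climb at a barrier of 6.9 kcal/mol above the minimum at the reactant end of the path, in electronic energy at ωB97M-V/def2-TZVP//B3LYP-D3(BJ)/def2-SVP in the gas phase. Beside it stands a barrier of 7.9 kcal/mol above the minimum at the reactant end of the path, in electronic energy at B3LYP-D3(BJ)/def2-SVP in the gas phase. The blind forecast of 14.0 kcal/mol for the barrier in electronic energy above the minimum at the reactant end of the path at B3LYP-D3(BJ)/def2-SVP in the gas phase lies 6.1 kcal/mol over the calculated value. Regarding its position, the blind forecast that the transition state would be early does not hold: the two forming and breaking bonds have made 51% of their change in bond order at the transition state, on average: by that measure (under 40% early, over 60% late) it is central; where it lies on the way, in per cent of the stretch, is another measure.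

Do the two bonds at boron change together or one after the other? B5-O7 has made half of its change by 35% of the stretch of the path in which the bonds change, and B5-C9 has made half of its change by 42% of that stretch. At the transition state, B5-O7 is further along than B5-C9. The blind forecast that B5-O7 would change before B5-C9 along the path has the numbers leaning in its favour: they put B5-O7 ahead, though not by enough on every measure for a firm call. The forecast that the path would run in one stage holds: along the path the bonds change in one stage.

Again B5-O7 and B5-C9 are the bonds to look at: once 99% of the stretch of the path in which the bonds change lies behind, the electronic energy at B3LYP-D3(BJ)/def2-SVP in the gas phase has come to 12.5 kcal/mol below the minimum at the reactant end of the path; B5-O7 measures 1.39 Å (bond order 1.07), B5-C9 measures 2.88 Å (0.02). From the point at 99% of that stretch the energy has 6.2 kcal/mol yet to fall to the minimum at the product end of the path. The calculation gives a reaction energy of -18.7 kcal/mol between the minima at the two ends of the path, in electronic energy at B3LYP-D3(BJ)/def2-SVP in the gas phase.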